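Read on the drawn reaction `C1CC1[C:1]#[N+:4][O-:3].C/[N:5]=[CH:8]/CC(F)(F)F>>C[N:5]1[C:1](C2CC2)=[N:4][O:3][C@@H:8]1CC(F)(F)F`, a cyclopropyl ring sits on C1, the carbon bonded to N4, and N4 in turn carries O3, with a formal positive charge on N4 and a formal negative charge on O3. On the other molecule a methyl group sits on N5, while C8 carries one hydrogen and a methylene group that ends in a trifluoromethyl group. The step drawn here, read from left to right, is a 1,3-dipolar cycloaddition of a nitrile oxide to an imine. Two bonds form, C1-N5 and O3-C8, so that C1, N4, O3, C8 and N5 close a ring of five atoms. N5-C8 drops to a single bond, and C1-N4, drawn triple on the left, stands double on the right.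

How high is the barrier of this step? From which point is it counted, and how does its value move with the level of theory and with the medium? The setting, unless another is named: electronic energy, ωB97M-V/def2-TZVP//B3LYP-D3(BJ)/def2-SVP, the gas phase, with a barrier measured from the separated molecules. The calculation assigns the step a 9.6 kcal/mol barrier at ωB97M-V/def2-TZVP//B3LYP-D3(BJ)/def2-SVP in the gas phase, in electronic energy, above the separated molecules. The two molecules also form a complex, the minimum at the reactant end of the path, and this minimum is a starting point of its own. Above that complex the same saddle point has a 17.5 kcal/mol barrier at ωB97M-V/def2-TZVP//B3LYP-D3(BJ)/def2-SVP in the gas phase, in electronic energy, above the complex of the two partners. As for the gap between the two zeros, counted from the complex of the two partners the barrier in electronic energy at B3LYP-D3(BJ)/def2-SVP in the gas phase is 11.5 kcal/mol higher than counted from the separated molecules. The depth of the complex is no sharp number here: in a double-zeta basis close partners borrow each other's basis functions, and that lowers both the complex and the transition state by a few kcal/mol against the separated molecules.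

The next question is the level of theory. The geometries stay fixed here, and only the energy evaluated on them changes. In the calculation, the barrier in electronic energy above the separated molecules in the gas phase, always with the saddle point and the minima on both sides as optimised at B3LYP-D3(BJ)/def2-SVP, comes to 5.4 kcal/mol at B3LYP-D3(BJ)/def2-SVP, 13.0 kcal/mol at B3LYP/6-31G(d), 4.6 kcal/mol at B3LYP-D3(BJ)/6-31G(d), 10.4 kcal/mol at ωB97X-D/6-311+G(d,p) and 9.6 kcal/mol at ωB97M-V/def2-TZVP. Each value can also be set against the level on which the structures were optimised. In one comparison, with B3LYP-D3(BJ)/def2-SVP as the reference, B3LYP/6-31G(d)//B3LYP-D3(BJ)/def2-SVP gives a barrier, counted from the separated molecules, that is 7.6 kcal/mol higher, in electronic energy in the gas phase. In another, with B3LYP-D3(BJ)/def2-SVP as the reference, ωB97X-D/6-311+G(d,p)//B3LYP-D3(BJ)/def2-SVP gives a barrier, counted from the separated molecules, that is 5.0 kcal/mol higher, in electronic energy in the gas phase. In a third, with B3LYP-D3(BJ)/def2-SVP as the reference, B3LYP-D3(BJ)/6-31G(d)//B3LYP-D3(BJ)/def2-SVP moves the barrier, counted from the separated molecules, by no more than 0.8 kcal/mol, in electronic energy in the gas phase: the two values count as about the same.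

What remains is the medium around the molecules. With toluene as the medium, the barrier, counted from the separated molecules, rises by 1.4 kcal/mol on the way from the gas phase into a conductor-like polarizable continuum model of toluene, at B3LYP-D3(BJ)/def2-SVP, in electronic energy, and the barrier, counted from the separated molecules, rises by 1.7 kcal/mol on the way from the gas phase into the SMD (solvation model based on density) continuum model of toluene, at B3LYP-D3(BJ)/def2-SVP, in electronic energy. With acetonitrile as the medium, the barrier, counted from the separated molecules, rises by 2.6 kcal/mol on the way from the gas phase into a conductor-like polarizable continuum model of acetonitrile, at B3LYP-D3(BJ)/def2-SVP, in electronic energy, and the barrier, counted from the separated molecules, rises by 2.4 kcal/mol on the way from the gas phase into the SMD (solvation model based on density) continuum model of acetonitrile, at B3LYP-D3(BJ)/def2-SVP, in electronic energy.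

Where does the path end? It ends at the five-membered ring of the product. The step has a -29.7 kcal/mol reaction energy at B3LYP-D3(BJ)/def2-SVP in the gas phase, in electronic energy, between the minima at the two ends of the path. The step also shows a -37.7 kcal/mol reaction energy at ωB97M-V/def2-TZVP//B3LYP-D3(BJ)/def2-SVP in the gas phase, in electronic energy, between the minima at the two ends of the path.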